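A: Start from the drawn reactant, `C[C:5](=O)/[N+:1]([O-:2])=[N:6]/N`. C5 is the carbonyl carbon of an acetyl group. It carries a methyl group and the carbonyl oxygen, and it is bonded to N1. N1 has a formal positive charge, bears the negatively charged O2, and is double-bonded to N6. N6 in turn holds an amino group.

B: And the product, `C[C:5](=O)[N:6](N)[N:1]=[O:2]`?

A: There the acetyl carbon sits on N6, which keeps its amino group. N1 is now joined to N6 by a single bond and to O2 by a double bond, and the formal charges are gone.

B: Then the acetyl group moves from one nitrogen to its neighbour. Name the bonds.

A: N6-C5 forms. C5-N1 breaks. N1-O2 rises to a double bond. The reacting atoms C5, N1 and N6 make a ring of three atoms at the transition state.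

B: Here are my questions. How high is the barrier? Where on the path does the transition state lie? Do the bonds change in one stage or in several? Conventions before anything else, please.

A: For the energies, what follows is electronic energy at B3LYP-D3(BJ)/def2-SVP in the gas phase wherever nothing else is named, with each barrier counted from the minimum at the reactant end of the path. For the bonding, charges are IAO charges and bond orders are Wiberg bond orders in the IAO basis.

B: Take a point on the reactant side of the climb. How does C5 stand between its two nitrogens there?

A: In the calculation, at 26% of the stretch of the path in which the bonds change the electronic energy at B3LYP-D3(BJ)/def2-SVP in the gas phase is 27.4 kcal/mol above the minimum at the reactant end of the path, with N6-C5 at 2.01 Å (bond order 0.18), C5-N1 at 1.66 Å (0.62).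

B: Now the top. Where is it?

A: On the computed path, the transition state lies at 37% of the stretch of the path in which the bonds change. By the bonding measure, judged by how far the bond changes have come, the transition state is central.

B: And its height?

A: The migration has a 31.6 kcal/mol barrier in electronic energy above the minimum at the reactant end of the path at B3LYP-D3(BJ)/def2-SVP in the gas phase. On the same geometries the second method finds a 30.2 kcal/mol barrier in electronic energy above the minimum at the reactant end of the path at ωB97M-V/def2-TZVP//B3LYP-D3(BJ)/def2-SVP in the gas phase.

B: At that saddle point, which of the two bonds to C5 has come further?

A: As computed, at the transition state, C5-N1 is further along than N6-C5.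

B: Is there any pause on the way, or is it a single event?

A: Along the path the bonds change in one stage.

B: Then let us look beyond the top. C5 is still the atom to watch, with its distances to N6 and to N1. What does the product side show?

A: Past the saddle point, at 50% of the stretch of the path in which the bonds change the electronic energy at B3LYP-D3(BJ)/def2-SVP in the gas phase is 25.9 kcal/mol above the minimum at the reactant end of the path, with N6-C5 at 1.70 Å (bond order 0.63), C5-N1 at 2.01 Å (0.15).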